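So what is "the barrier" of this step, when one saddle point can be quoted as several different numbers?

Let's begin with what the drawing shows: `C/[N+:3]([O-:8])=[CH:6]/c1ccc(Cl)cc1.FC(F)(F)OC[C:9]#[CH:7]>>C[N:3]1[O:8][C:9](COC(F)(F)F)=[CH:7][C@@H:6]1c1ccc(Cl)cc1`. On the left, C6 carries a hydrogen and a chlorophenyl ring and is double-bonded to N3. N3 has a formal positive charge and carries a methyl group and O8, which has a formal negative charge. In the other molecule, C7 is the terminal alkyne carbon with its hydrogen. C9 is the internal alkyne carbon, and it bears a methylene group linked through oxygen to a trifluoromethyl group. As drawn, from left to right, this step is a 1,3-dipolar cycloaddition of a nitrone to an alkyne. The new bonds C6-C7 and O8-C9 form, C6-N3 drops to a single bond, and C7-C9 drops to a double bond. The product holds a five-membered ring of N3, O8, C9, C7 and C6.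

Before any calculation, what might one guess? The forecaster reasoned that the aryl ring on C6 had to give up part of its conjugation on the way to the saddle point. It thought the alkyne's substituent only weakly activating. It judged that placing the nitrone's carbon at the unsubstituted alkyne carbon carried no extra penalty. The forecaster argued that turning two pi bonds into two new single bonds should release a great deal of energy.

Now we need one convention for the energies: unless the sentence names something else, read every energy as electronic energy at ωB97M-V/def2-TZVP on geometries from B3LYP-D3(BJ)/def2-SVP in the gas phase and every barrier as measured from the separated molecules. On that footing the calculation gives a 12.0 kcal/mol barrier at ωB97M-V/def2-TZVP//B3LYP-D3(BJ)/def2-SVP in the gas phase, in electronic energy, above the separated molecules. Concerning this barrier, the blind forecast of 18.0 kcal/mol for the barrier in electronic energy above the separated molecules at ωB97M-V/def2-TZVP//B3LYP-D3(BJ)/def2-SVP in the gas phase came out 6.0 kcal/mol too high.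

The saddle point stays the same when the zero moves. The two partners can form a complex, and that minimum offers a second starting point, with a 19.0 kcal/mol barrier at ωB97M-V/def2-TZVP//B3LYP-D3(BJ)/def2-SVP in the gas phase, in electronic energy, above the complex of the two partners. The gap between the two zeros can also be read on the geometries' own level. Counted from the complex of the two partners the barrier in electronic energy at B3LYP-D3(BJ)/def2-SVP in the gas phase is 8.7 kcal/mol higher than counted from the separated molecules. The depth of the complex is no sharp number here: in a double-zeta basis close partners borrow each other's basis functions, and that lowers both the complex and the transition state by a few kcal/mol against the separated molecules.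

Now hold the geometries fixed and change the method instead. Side by side, with the saddle point and the minima on both sides kept as optimised at B3LYP-D3(BJ)/def2-SVP, the barrier in electronic energy above the separated molecules in the gas phase comes to 8.0 kcal/mol at B3LYP-D3(BJ)/def2-SVP, 15.3 kcal/mol at B3LYP/6-31G(d), 12.9 kcal/mol at B3LYP-D3(BJ)/def2-TZVP, 13.1 kcal/mol at ωB97X-D/6-311+G(d,p) and 12.0 kcal/mol at ωB97M-V/def2-TZVP. Taking the changes one at a time, going from B3LYP-D3(BJ)/def2-SVP to B3LYP/6-31G(d)//B3LYP-D3(BJ)/def2-SVP, in electronic energy in the gas phase, raises the barrier, counted from the separated molecules, by 7.3 kcal/mol. Next, going from B3LYP-D3(BJ)/def2-SVP to B3LYP-D3(BJ)/def2-TZVP//B3LYP-D3(BJ)/def2-SVP, in electronic energy in the gas phase, raises the barrier, counted from the separated molecules, by 4.9 kcal/mol. Finally, going from B3LYP-D3(BJ)/def2-SVP to ωB97X-D/6-311+G(d,p)//B3LYP-D3(BJ)/def2-SVP, in electronic energy in the gas phase, raises the barrier, counted from the separated molecules, by 5.1 kcal/mol.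

Where does the step lead? The path ends with a reaction energy of -42.2 kcal/mol at ωB97M-V/def2-TZVP//B3LYP-D3(BJ)/def2-SVP in the gas phase, in electronic energy, between the minima at the two ends of the path. The same two minima show a reaction energy of -36.9 kcal/mol at B3LYP-D3(BJ)/def2-SVP in the gas phase, in electronic energy, between the minima at the two ends of the path. The separate molecules give a reaction energy of -49.1 kcal/mol at ωB97M-V/def2-TZVP//B3LYP-D3(BJ)/def2-SVP in the gas phase, in electronic energy, between the separate, relaxed molecules of the two sides. The blind forecast of -45.0 kcal/mol for the reaction energy in electronic energy between the separate, relaxed molecules of the two sides at ωB97M-V/def2-TZVP//B3LYP-D3(BJ)/def2-SVP in the gas phase came out 4.1 kcal/mol too high.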